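Let us put the step on the board and read the drawing through: `CO[C:5](=[CH2:6])[O:3][CH2:4][C:8](c1cccnc1)=[CH2:2]>>CO[C:5]([CH2:6][CH2:2][C:8](c1cccnc1)=[CH2:4])=[O:3]`. On the left, C5 carries a methoxy group, is single-bonded to O3 and is double-bonded to the methylene carbon C6. From O3 we pass to the methylene carbon C4, and C4 is joined to C8. C8 bears a pyridine ring and is double-bonded to the methylene end C2. We thus have a chain of six atoms, C6, C5, O3, C4, C8 and C2, with a double bond at each end.

Now compare the right-hand side. C6-C2 forms and O3-C4 breaks. C5-O3 rises to a double bond, and so does C4-C8. C6-C5 drops to a single bond, and C8-C2 does the same. The methoxy group now sits on an ester carbonyl, and the pyridine ring sits on a new terminal alkene.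

The step drawn here, read from left to right, is a Claisen-type [3,3]-sigmatropic rearrangement of an allyl vinyl or allyl aryl ether, sulfide or amine.

What should we look for from the structures alone? One would expect the reaction to release energy. The forecaster reasoned that the ester carbonyl would be stronger than the carbon-carbon double bond given up. It also thought that the new alkene would gain from conjugation with the pyridine ring, but it was mistaken to count this as a gain, since the reactant's C8-C2 double bond is already conjugated with that ring. On the climb, the forecaster judged that the methoxy group on C5 should ease the barrier by polarising the breaking carbon-oxygen bond. It expected the ring on C8 to stabilise radical-like or cationic character developing at that carbon, but that premise is mistaken for an allyl radical or cation, which carries such character on its end carbons, here C2 and C4, and not on the middle one.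

Let us turn to the calculation. Its saddle point is a chair: the six atoms of the ring in which the bonds form and break lie roughly as in the chair form of cyclohexane. For the energies, what follows is electronic energy at ωB97M-V/def2-TZVP on geometries from B3LYP-D3(BJ)/def2-SVP in the gas phase, with each barrier counted from the reactant at its lowest located minimum, wherever nothing else is named. How high is the climb? The calculation gives a 22.4 kcal/mol barrier at ωB97M-V/def2-TZVP//B3LYP-D3(BJ)/def2-SVP in the gas phase, in electronic energy, above the reactant at its lowest located minimum.

The blind forecast of 26.0 kcal/mol for the barrier in electronic energy above the reactant at its lowest located minimum at ωB97M-V/def2-TZVP//B3LYP-D3(BJ)/def2-SVP in the gas phase turned out 3.6 kcal/mol too high.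

Now we hold the structures still and change the method. With the saddle point and the minima on both sides kept as optimised at B3LYP-D3(BJ)/def2-SVP, the barrier in electronic energy above the reactant at its lowest located minimum in the gas phase comes to 18.1 kcal/mol at B3LYP-D3(BJ)/def2-SVP, 22.2 kcal/mol at M06-2X/6-31G(d), 19.3 kcal/mol at PBE0-D3(BJ)/def2-TZVP, 23.7 kcal/mol at ωB97X-D/def2-SVP and 22.4 kcal/mol at ωB97M-V/def2-TZVP. We can take the shifts one at a time. With B3LYP-D3(BJ)/def2-SVP as the reference, M06-2X/6-31G(d)//B3LYP-D3(BJ)/def2-SVP gives a barrier, counted from the reactant at its lowest located minimum, that is 4.1 kcal/mol higher, in electronic energy in the gas phase. Next on the board, with B3LYP-D3(BJ)/def2-SVP as the reference, PBE0-D3(BJ)/def2-TZVP//B3LYP-D3(BJ)/def2-SVP gives a barrier, counted from the reactant at its lowest located minimum, that is 1.2 kcal/mol higher, in electronic energy in the gas phase. And for the remaining method, with B3LYP-D3(BJ)/def2-SVP as the reference, ωB97X-D/def2-SVP//B3LYP-D3(BJ)/def2-SVP gives a barrier, counted from the reactant at its lowest located minimum, that is 5.6 kcal/mol higher, in electronic energy in the gas phase.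

Where does the step lead? The path ends with a reaction energy of -39.4 kcal/mol at ωB97M-V/def2-TZVP//B3LYP-D3(BJ)/def2-SVP in the gas phase, in electronic energy, between the minima at the two ends of the path. It also carries a reaction energy of -38.2 kcal/mol at B3LYP-D3(BJ)/def2-SVP in the gas phase, in electronic energy, between the minima at the two ends of the path. We also have a reaction energy of -38.3 kcal/mol at ωB97M-V/def2-TZVP//B3LYP-D3(BJ)/def2-SVP in the gas phase, in electronic energy, between the reactant and the product, each at its lowest located minimum.

As for the end point, the blind forecast of -25.0 kcal/mol for the reaction energy in electronic energy between the reactant and the product, each at its lowest located minimum at ωB97M-V/def2-TZVP//B3LYP-D3(BJ)/def2-SVP in the gas phase turned out 13.3 kcal/mol too high.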